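`c1cc([C:8](=[O:4])[CH2:2][B:5]2OCCCO2)ccn1`

C2 is a methylene carbon bonded to a boron atom, B5, and to the carbonyl carbon C8. C8 also carries the carbonyl oxygen O4 and a pyridyl ring, attached at the ring position opposite the nitrogen. The saturated ring of the drawing has six atoms: one boron, two oxygens and three carbons. The step as drawn is `c1cc([C:8](=[O:4])[CH2:2][B:5]2OCCCO2)ccn1>>c1cc([C:8]([O:4][B:5]2OCCCO2)=[CH2:2])ccn1`. The step drawn here, read from left to right, is a 1,3-shift of boron from carbon to oxygen in an alpha-boryl ketone. The bond B5-O4 forms and B5-C2 breaks, while C2-C8 rises to a double bond and C8-O4 drops to a single bond.

The forecaster reasoned that a boron-oxygen bond would be far stronger than a boron-carbon bond. It expected a third oxygen on boron to add further stabilisation. The forecaster expected a weaker carbon-carbon double bond in place of the carbonyl double bond to win back part of that gain. The step should still release energy on balance. The forecaster pictured a tight cyclic transition state with boron bridging C2 and O4. It reasoned that boron with two oxygens would be only moderately electrophilic, so oxygen would have to bind before the carbon-boron bond had largely broken. Both features should shape the height of the barrier.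

The questions now are how high the climb is and where the step ends. The level is ωB97M-V/def2-TZVP//B3LYP-D3(BJ)/def2-SVP in the gas phase, the energies are given in electronic energy and a barrier is counted from the reactant at its lowest located minimum, unless something else is named. The calculation gives a barrier of 27.5 kcal/mol at ωB97M-V/def2-TZVP//B3LYP-D3(BJ)/def2-SVP in the gas phase, in electronic energy, above the reactant at its lowest located minimum. The blind forecast of 23.0 kcal/mol for the barrier in electronic energy above the reactant at its lowest located minimum at ωB97M-V/def2-TZVP//B3LYP-D3(BJ)/def2-SVP in the gas phase proved 4.5 kcal/mol too low.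

Other kinds of energy describe the same saddle point. Zero-point energy enters first and gives a barrier of 25.7 kcal/mol at ωB97M-V/def2-TZVP//B3LYP-D3(BJ)/def2-SVP in the gas phase, in electronic energy with zero-point energy, above the reactant at its lowest located minimum. Enthalpy comes next, with a barrier of 25.4 kcal/mol at ωB97M-V/def2-TZVP//B3LYP-D3(BJ)/def2-SVP in the gas phase, in enthalpy, above the reactant at its lowest located minimum. The free energy of activation is the difference in Gibbs free energy between the saddle point and the reactant, the quantity that enters the rate of a step. Its harmonic form gives a barrier of 26.8 kcal/mol at ωB97M-V/def2-TZVP//B3LYP-D3(BJ)/def2-SVP in the gas phase, in free energy (harmonic, 1 atm), above the reactant at its lowest located minimum. Treating the low modes after Grimme gives a barrier of 26.3 kcal/mol at ωB97M-V/def2-TZVP//B3LYP-D3(BJ)/def2-SVP in the gas phase, in free energy (low modes after Grimme, 1 atm), above the reactant at its lowest located minimum. The other standard state brings a barrier of 26.3 kcal/mol at ωB97M-V/def2-TZVP//B3LYP-D3(BJ)/def2-SVP in the gas phase, in free energy (low modes after Grimme, 1 M), above the reactant at its lowest located minimum.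

The method can be varied while the structures stay fixed. Level after level on the same structures (the saddle point and the minima on both sides, from B3LYP-D3(BJ)/def2-SVP), the barrier in electronic energy above the reactant at its lowest located minimum in the gas phase reads 28.9 kcal/mol at B3LYP-D3(BJ)/def2-SVP, 30.2 kcal/mol at B3LYP-D3(BJ)/def2-TZVP, 26.7 kcal/mol at M06-2X/6-31G(d), 28.5 kcal/mol at ωB97X-D/def2-SVP and 27.5 kcal/mol at ωB97M-V/def2-TZVP.

The solvent shifts come last, one solvent at a time. Going from the gas phase to the SMD (solvation model based on density) continuum model of acetonitrile at B3LYP-D3(BJ)/def2-SVP, in electronic energy, moves the barrier, counted from the reactant at its lowest located minimum, by 0.9 kcal/mol: the two values count as about the same. Going from the gas phase to the SMD (solvation model based on density) continuum model of toluene at B3LYP-D3(BJ)/def2-SVP, in electronic energy, moves the barrier, counted from the reactant at its lowest located minimum, by 0.7 kcal/mol: the two values count as about the same.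

The step ends with a reaction energy of -10.1 kcal/mol at ωB97M-V/def2-TZVP//B3LYP-D3(BJ)/def2-SVP in the gas phase, in electronic energy, between the minima at the two ends of the path. The blind forecast of -14.0 kcal/mol for the reaction energy in electronic energy between the reactant and the product, each at its lowest located minimum at ωB97M-V/def2-TZVP//B3LYP-D3(BJ)/def2-SVP in the gas phase proved 3.7 kcal/mol too low.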